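`CC(C)(C)O[C:5](=[CH2:9])[CH2:8][Se@@:1](C)=[O:7]>>CC(C)(C)O[C:5]([CH2:9][O:7][Se:1]C)=[CH2:8]`

`C[Se@:1]([CH2:8][C:5](c1c(F)c(F)c(F)c(F)c1F)=[CH2:9])=[O:7]>>C[Se:1][O:7][CH2:9][C:5](c1c(F)c(F)c(F)c(F)c1F)=[CH2:8]`

The two reactions shown share their class: either one, taken from left to right as drawn, is a [2,3]-sigmatropic rearrangement of an allylic sulfoxide or selenoxide (the Mislow-Evans type).

Note to self: the tert-butoxy member and the pentafluorophenyl member share one reacting frame, with the same atom labels. One molecule goes in and one comes out, and the two sides of each reaction are isomers. On the left-hand side, Se1 carries a methyl group, a double bond to O7, and the methylene carbon C8. C8 is joined to C5, and C5 is joined by a double bond to the terminal methylene carbon C9. On the right-hand side, the chain runs C8, C5, C9, O7, Se1, with C8 as the terminal methylene carbon.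

What the right-hand side has and the left-hand side lacks: the new bond C9-O7 forms. C8-Se1 breaks. C5-C8 rises to a double bond. C9-C5 drops to a single bond, and Se1-O7 drops to a single bond.

The one changed group stands on C5. In the tert-butoxy member, that is a tert-butoxy group bound through its oxygen; in the pentafluorophenyl member, a pentafluorophenyl ring bound through a ring carbon. On each side of each reaction, the group sits on C5, an atom whose bonds change, right next to C8 and C9.

Lower means further towards the negative; at 1.0 kcal/mol or less apart, two reaction energies are too close to call; structures are not part of the comparison: reactants and products are the gas-phase ones in both media; for both members the reaction energy is taken between the reactant and the product, each at its lowest located minimum, right-hand side less left-hand side; the reaction energies compared are electronic ones, from the single level B3LYP-D3(BJ)/def2-SVP.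

For the reaction energy in the gas phase the calculation returns -16.8 kcal/mol for the tert-butoxy member and -17.2 kcal/mol for the pentafluorophenyl member; neither is named as the lower, since 0.4 kcal/mol is too close to call.

In a conductor-like polarizable continuum model of acetonitrile, -12.1 kcal/mol is computed as the reaction energy of the tert-butoxy member, -13.3 kcal/mol as that of the pentafluorophenyl member; the two differ by 1.2 kcal/mol, with the pentafluorophenyl member the lower.

Run the pentafluorophenyl member's reaction forwards and the tert-butoxy member's backwards, on paper: the energy of that exchange is the pentafluorophenyl member's reaction energy less the tert-butoxy member's.

Putting the conductor-like model of acetonitrile in place of the gas phase shifts the tert-butoxy member's reaction energy by +4.7 kcal/mol and the pentafluorophenyl member's by +3.9 kcal/mol; the difference was -0.4 kcal/mol and becomes -1.2 kcal/mol: a change of 0.8 kcal/mol.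

For this class the count runs over 66 pairs, which draw on 59 reactions: signs aside, the median is 4.7 kcal/mol for a reaction energy's shift and 0.5 kcal/mol for a difference's change, and 1.0 kcal/mol bounds the change in eight pairs out of ten; ranking is possible in the gas phase for 39 pairs: in the conductor-like model of acetonitrile the ranking comes out the same in 26, opposite in none, too close to call in 13; this pair is one of the pairs counted for the class.

Given a further pair from this class, carry the difference in the gas phase over unchanged; eight times out of ten the difference in the conductor-like model of acetonitrile lies within 1.0 kcal/mol of that; in 26 of the 39 ranked pairs the lower member stays the same; single reaction energies are shifted at least twice as much, 4.7 kcal/mol against 0.5 kcal/mol in the median; the accuracy of the continuum model is not what these counts test.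

This pair: a change of 0.8 kcal/mol in the difference, within the 1.0 kcal/mol that covers eight pairs in ten; no ranking can be given in the gas phase; in the conductor-like model of acetonitrile the pentafluorophenyl member is the lower.

How often such an estimate holds was counted on some computed cases of the class; for further cases it may hold less often.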